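Note to self on this one. The forecaster could see the structures, which bonds change, the level, the medium and what was asked; it could see no number from the calculation. The step as drawn: `COC(=O)[C@@H]1[C@@H]([N+](=O)[O-])[C@:3]2(C)[N:9]=[CH:5][C@H:4]1[N:7]=[N:2]2>>COC(=O)[C@@H]1[C@@H]([N+](=O)[O-])[C:3](C)=[N:9][CH:5]=[CH:4]1.[N:7]#[N:2]`. As drawn, from left to right, this step is a retro-Diels-Alder loss of dinitrogen from the bicyclic adduct of an azine and an alkene.

Read the reactant atom by atom. C3 carries the methyl group and is bonded to N2, N9 and the ring carbon with the nitro group. C4 is bonded to N7, C5 and the ring carbon with the ester group. N2 and N7 are joined by a double bond, and that two-atom link spans C3 and C4. Another link between C3 and C4 is N9 and C5, also joined by a double bond. Two bonds break: C3-N2 and N7-C4. Dinitrogen leaves, and a six-membered ring stays behind. In that ring C3-N9 rises to a double bond, C4-C5 rises to a double bond, and C5-N9 drops to a single bond. N2-N7 ends as the triple bond of dinitrogen.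

The forecaster reasoned that the release of dinitrogen would make the step strongly exothermic. It concluded that the transition state should come early. The forecaster thought the nitro and ester groups would mostly leave the reacting centres alone and might slightly raise the barrier. The two breaking bonds were expected to differ. The forecaster argued that partial radical or cationic character at C3 would be stabilised by the methyl group and by N9. It expected C3-N2 to be noticeably longer than N7-C4 at the transition state. The forecaster concluded with one figure for the barrier and one length for each of the two bonds.

Now the calculation. Energies come with one convention: unless something else is named, barriers are counted from the minimum at the reactant end of the path and given in electronic energy, in the gas phase, at ωB97M-V/def2-TZVP//B3LYP-D3(BJ)/def2-SVP. Across the whole step the calculation gives a reaction energy of -39.0 kcal/mol at ωB97M-V/def2-TZVP//B3LYP-D3(BJ)/def2-SVP in the gas phase, in electronic energy, between the minima at the two ends of the path. The climb on the way comes out as a 9.3 kcal/mol barrier at ωB97M-V/def2-TZVP//B3LYP-D3(BJ)/def2-SVP in the gas phase, in electronic energy, above the minimum at the reactant end of the path. The blind forecast of 30.0 kcal/mol for the barrier in electronic energy above the minimum at the reactant end of the path at ωB97M-V/def2-TZVP//B3LYP-D3(BJ)/def2-SVP in the gas phase lies 20.7 kcal/mol over the calculated value.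

Next the two breaking bonds, which start as C3-N2 measuring 1.53 Å at the reactant end of the path and N7-C4 measuring 1.51 Å. The path then brings the bond to the methyl-bearing carbon to C3-N2 measuring 1.81 Å at the transition state. The forecast of 2.10 Å for C3-N2 is 0.29 Å longer than the calculated value. On the other side of the ring comes N7-C4 measuring 1.81 Å. The forecast of 1.90 Å for N7-C4 is 0.09 Å longer than the calculated value and counts as a hit.

For the electrons, the bond orders are of Wiberg's kind, in the IAO basis and the charges are IAO charges, at B3LYP-D3(BJ)/def2-SVP. The breaking bonds show C3-N2 with a bond order of 0.58 at the transition state and N7-C4 with a bond order of 0.59, next to N2-N7 with a bond order of 2.32. The ring bonds come in with C3-N9 with a bond order of 1.24, C4-C5 with a bond order of 1.22 and C5-N9 with a bond order of 1.60. The path runs in one stage, and along the path N7-C4 and C3-N2 change together. At the transition state, N7-C4 and C3-N2 are about equally far along, with a synchronicity of 1.00 at the transition state. The two breaking bonds have made 36% of their change in bond order on average at the transition state. The blind forecast that the transition state would be early holds: this is an early transition state.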